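Which groups sit on the reacting atoms? In `CC(=O)/[CH:2]=[N+:1](/C)[O-:5]`, C2 carries the acetyl group and a hydrogen and is doubly bonded to N1. N1 holds the formal positive charge and bears a methyl group and O5, the formally negative oxygen. In `CO[CH:6]=[CH2:7]`, C6 carries the methoxy group and a hydrogen, and C7 is a bare methylene end, joined to C6 by the double bond.

Which bonds can form? The chain C2, N1, O5 has to join both alkene carbons, and two pairings of the ends are open. Either C2 bonds to C6 and O5 to C7, as in `CC(=O)/[CH:2]=[N+:1](/C)[O-:5].CO[CH:6]=[CH2:7]>>CO[C@H:6]1[C@@H:2](C(C)=O)[N:1](C)[O:5][CH2:7]1`, or C2 bonds to C7 and O5 to C6, as in `CC(=O)/[CH:2]=[N+:1](/C)[O-:5].CO[CH:6]=[CH2:7]>>CO[C@@H:6]1[O:5][N:1](C)[C@H:2](C(C)=O)[CH2:7]1`. In both pairings two bonds form, and C2-N1 and C6-C7 each drop to a single bond. The names of the paths say where the methoxy-bearing carbon lands: at carbon, on C2, or at oxygen, on O5. Each pairing comes as exo and as endo, and each of the four paths leads to its own stereoisomer of the ring.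

What could be foreseen from the drawings alone? The forecaster reasoned that the acetyl group on C2 would pull electron density out of the dipole. It reasoned that the methoxy group would push density into the double bond, and that the filled orbital of the alkene would meet the empty orbital of the nitrone. The forecaster expected the biggest orbital lobes on C7 and C2, and it judged that C2 with C7 and O5 with C6 would be the best-matched pairing. The forecaster expected the paths joining C6 to C2 to lie well above the others, with the methoxy group beside the acetyl group. The forecaster argued that exo would lie below endo in both pairings because the methoxy lone pairs would repel the nitrone oxygen and the acetyl carbonyl.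

For the energies, the level is ωB97M-V/def2-TZVP//B3LYP-D3(BJ)/def2-SVP in the gas phase and the energies are given in electronic energy, unless something else is named; a barrier is counted from the separated molecules. On the order of the four barriers, the blind forecast that the barriers would rise in the order the exo substituted carbon at oxygen path, the endo substituted carbon at oxygen path, the exo substituted carbon at carbon path and the endo substituted carbon at carbon path does not hold: in rising order of the barrier in electronic energy above the separated molecules at ωB97M-V/def2-TZVP//B3LYP-D3(BJ)/def2-SVP in the gas phase: the exo substituted carbon at oxygen path, 11.3 kcal/mol, and the endo substituted carbon at oxygen path, 12.2 kcal/mol, about the same; the endo substituted carbon at carbon path, 17.3 kcal/mol; the exo substituted carbon at carbon path, 18.7 kcal/mol.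

What do the saddle points look like? In each of them the reacting atoms form a ring of five atoms. The optimised structures show lengths of 2.25 Å for C2-C6 and 1.97 Å for O5-C7 at the transition state of the exo substituted carbon at carbon path and lengths of 2.13 Å for C2-C7 and 2.15 Å for O5-C6 at the transition state of the endo substituted carbon at oxygen path. Next stand lengths of 2.14 Å for C2-C7 and 2.16 Å for O5-C6 at the transition state of the exo substituted carbon at oxygen path and lengths of 2.18 Å for C2-C6 and 2.00 Å for O5-C7 at the transition state of the endo substituted carbon at carbon path.

How do the barriers compare across the fork? The barrier in electronic energy above the separated molecules at ωB97M-V/def2-TZVP//B3LYP-D3(BJ)/def2-SVP in the gas phase of the exo substituted carbon at oxygen path lies 7.4 kcal/mol below that of the exo substituted carbon at carbon path. Across the two pairings, the barrier in electronic energy above the separated molecules at ωB97M-V/def2-TZVP//B3LYP-D3(BJ)/def2-SVP in the gas phase of the endo substituted carbon at carbon path lies 6.0 kcal/mol above that of the exo substituted carbon at oxygen path. The series spans a range of 7.4 kcal/mol between the lowest and the highest value of the barrier in electronic energy above the separated molecules at ωB97M-V/def2-TZVP//B3LYP-D3(BJ)/def2-SVP in the gas phase in the series. Within the pairing at oxygen, the barrier in electronic energy above the separated molecules at ωB97M-V/def2-TZVP//B3LYP-D3(BJ)/def2-SVP in the gas phase of the endo substituted carbon at oxygen path and that of the exo substituted carbon at oxygen path lie 0.9 kcal/mol apart, which counts as about the same. The exo substituted carbon at oxygen path and the endo substituted carbon at oxygen path lie too close to name a winner.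

What sets these transition states apart? Here the charges are IAO charges and the bond orders are of Wiberg's kind, in the IAO basis, at B3LYP-D3(BJ)/def2-SVP. The transition state of the exo substituted carbon at carbon path is central, and the transition state of the endo substituted carbon at oxygen path is early. The transition state of the exo substituted carbon at oxygen path is early, and the transition state of the endo substituted carbon at carbon path is central. O5-C7 and C2-C6 are about equally far along at the transition state of the endo substituted carbon at carbon path.

Turning to C2, in rising order of the charge on C2 at the transition state: the exo substituted carbon at carbon path, -0.13 e, and the endo substituted carbon at carbon path, -0.11 e, about the same; the exo substituted carbon at oxygen path, -0.08 e, and the endo substituted carbon at oxygen path, -0.07 e, about the same. Does the charge on C2 go along with the barrier here?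

Among the four paths, in every pair that differs in both, the lower barrier in electronic energy above the separated molecules at ωB97M-V/def2-TZVP//B3LYP-D3(BJ)/def2-SVP in the gas phase goes with the less negative charge on C2 at the transition state; in one further pair the barrier differs though that charge does not.

Turning to O5, in rising order of the charge on O5 at the transition state: the exo substituted carbon at oxygen path, -0.48 e, and the endo substituted carbon at oxygen path, -0.47 e, about the same; the endo substituted carbon at carbon path, -0.40 e, and the exo substituted carbon at carbon path, -0.39 e, about the same. Does the charge on O5 go along with the barrier here?

Among the four paths, in every pair that differs in both, the lower barrier in electronic energy above the separated molecules at ωB97M-V/def2-TZVP//B3LYP-D3(BJ)/def2-SVP in the gas phase goes with the more negative charge on O5 at the transition state; in one further pair the barrier differs though that charge does not.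

Now the reaction energies. In rising order of the reaction energy in electronic energy between the separate, relaxed molecules of the two sides at ωB97M-V/def2-TZVP//B3LYP-D3(BJ)/def2-SVP in the gas phase: the endo substituted carbon at oxygen path, -38.3 kcal/mol, and the exo substituted carbon at oxygen path, -37.3 kcal/mol, about the same; the endo substituted carbon at carbon path, -29.5 kcal/mol; the exo substituted carbon at carbon path, -28.2 kcal/mol. Does the reaction energy go along with the barrier here?

Among the four paths, in every pair that differs in both, the lower barrier in electronic energy above the separated molecules at ωB97M-V/def2-TZVP//B3LYP-D3(BJ)/def2-SVP in the gas phase goes with the lower reaction energy between the separate, relaxed molecules of the two sides.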